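`C[C:9](C)=[S+:2][O-:6].CC/[CH:5]=[CH:7]/C=O>>CC[C@@H:5]1[O:6][S:2][C:9](C)(C)[C@H:7]1C=O`

`C[C:9](C)=[S+:2][O-:6].CO/[CH:5]=[CH:7]/C=O>>CO[C@H:5]1[O:6][S:2][C:9](C)(C)[C@@H:7]1C=O`

Each of the two reactions drawn here, read from left to right, is a 1,3-dipolar cycloaddition of a sulfine (a thiocarbonyl oxide) to an alkene.

Both the ethyl member and the methoxy member start from the same sulfine: C9 carries two methyl groups and is double-bonded to S2, which bears a positive formal charge and is singly bonded to O6, which bears a negative one. The three atoms C9, S2 and O6 make up the dipole. The partner in both members is an alkene with the double bond C7-C5 and a formyl group on C7. Two bonds form and none breaks: C9-C7 forms at one end of the alkene, and O6-C5 forms at the other. C9-S2 drops to a single bond, and C7-C5 drops to a single bond. The one group that is changed sits on C5: an ethyl group, bound through carbon, in the ethyl member, and a methoxy group, bound through oxygen, in the methoxy member. C5 is an atom that gains a bond, the new one to O6. Each product is a five-membered ring of O6, S2, C9, C7 and C5, free of formal charges, with two methyl groups on C9 and the formyl group on C7. In the product of the methoxy member, C5 is bonded to two oxygen atoms.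

No structure is optimised anew in the solvent model: the geometries are the gas-phase ones; either member's barrier starts from the separated molecules; electronic energy and the level B3LYP-D3(BJ)/def2-SVP apply to every barrier here; a gap is called only where it is larger than 1.0 kcal/mol. The ethyl member comes to a barrier of 6.9 kcal/mol in the gas phase, the methoxy member to one of 7.2 kcal/mol: the two lie 0.3 kcal/mol apart, too close to call. In a conductor-like polarizable continuum model of acetonitrile the calculation gives 10.7 kcal/mol for the ethyl member and 12.0 kcal/mol for the methoxy member: the ethyl member has the lower barrier, by 1.3 kcal/mol. Between the gas phase and the conductor-like model of acetonitrile the two barriers move by +3.8 kcal/mol (the ethyl member) and +4.8 kcal/mol (the methoxy member); the gap, the methoxy member's barrier less the ethyl member's, goes from +0.3 kcal/mol to +1.3 kcal/mol: a move of 1.0 kcal/mol. Taking the counted pairs of the class together, 436 pairs of 356 reactions, a barrier's move has a median size of 2.2 kcal/mol, a gap's move one of 0.7 kcal/mol, and eight of ten gaps move by no more than 1.1 kcal/mol; of the 297 pairs whose gap is called in the gas phase, the order in the conductor-like model of acetonitrile is the same in 252, the reverse in none and too close to call in 45; this pair is among those counted. If a further pair of this class is in question, the gap in the gas phase stands for the gap in the conductor-like model of acetonitrile, give or take 1.1 kcal/mol in eight cases of ten; against a gap's 0.7 kcal/mol, a barrier's own median move is 2.2 kcal/mol: twice as much or more; none of these numbers says how accurate the continuum model is. This pair's own move of the gap, 1.0 kcal/mol, lies within the 1.1 kcal/mol that covers eight cases of ten; the order of the two is too close to call in the gas phase and called in the conductor-like model of acetonitrile, with the ethyl member the lower.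

How often such an estimate holds was counted on some computed cases of the class; for further cases it may hold less often.

The def2-SVP basis is too small for the bonds of oxidised sulfur. On the same geometries the more reliable ωB97M-V/def2-TZVP gives gas-phase barriers of 18.1 kcal/mol for the ethyl member and 17.8 kcal/mol for the methoxy member.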